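On seeing `Fc1ccccc1/[CH:8]=[CH:3]/[CH2:9][O:6][CH:4]=[CH2:5]` and the aldehyde `Fc1ccccc1[C@H:8]([CH2:5][CH:4]=[O:6])[CH:3]=[CH2:9]` that it becomes, the forecaster thought of a sigmatropic shift in an allyl vinyl ether. The drawn structures say what has to happen. C5-C8 forms and O6-C9 breaks. C4-O6 rises to a double bond, as does C9-C3. C5-C4 drops to a single bond, and so does C3-C8. The reacting atoms C8, C3, C9, O6, C4 and C5 form a ring of six atoms at the transition state, and the path under discussion is the boat.

The forecaster reasoned that the boat would carry extra repulsion between the interior atoms C3 and C4. It reasoned that some cyclic orbital overlap would be given up as well, so the barrier was expected to lie above that of a chair. The fluorophenyl ring on C8 is drawn in conjugation with the C3-C8 double bond. The forecaster argued that this conjugation would be sacrificed as C8 becomes tetrahedral, and that the barrier should be pushed upward by it. The forecaster thought that the aryl group could also delocalise radical-like character developing at C8, which should encourage the breaking bond to run ahead of the forming one. In the forecaster's view the oxygen should ease the bond-breaking side of the process. The forming bond was expected to be long and the breaking bond moderately extended. Overall, the transition state was expected to be central.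

The geometry comes before any energy. The optimised saddle point is characterised by a single imaginary frequency of 360i cm-1. Within that mode, O6-C9 makes up 63% of the stretching of the two forming and breaking bonds in the imaginary mode, while C5-C8 makes up 37% of the stretching of the two forming and breaking bonds in the imaginary mode. The new carbon-carbon contact is located with C5-C8 at 2.47 Å at the transition state, to be set beside C5-C8 at 1.56 Å at the product end of the path. For this distance, the blind forecast of 2.28 Å for C5-C8 at the transition state came out 0.19 Å too short. The ether linkage starts with O6-C9 at 1.42 Å at the reactant end of the path, and the saddle point has O6-C9 at 2.06 Å at the transition state. The forecast of 1.96 Å for O6-C9 came out 0.10 Å too short, which counts as a hit.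

How far each bond has come is a question of bond orders, and a convention is needed: by bond order is meant the Wiberg bond order in the IAO basis, by charge the IAO charge, at B3LYP-D3(BJ)/def2-SVP. The analysis assigns a C5-C8 bond order of 0.26 at the transition state and an O6-C9 bond order of 0.33. Around the rest of the ring it finds a C4-O6 bond order of 1.45, a C9-C3 bond order of 1.48 and a C5-C4 bond order of 1.50; the styrene bond shows a C3-C8 bond order of 1.44. In terms of progress, O6-C9 has made 65% of its change in bond order, and C5-C8 has made 28% of its change in bond order. Followed over the whole path, along the path the bonds change in one stage, and along the path C5-C8 lags behind O6-C9. The charges give a further view of the same point. The oxygen carries a charge of -0.33 e on O6 at the reactant end of the path and a charge of -0.43 e on O6 at the transition state. The carbon that it leaves has a charge of -0.04 e on C9 at the reactant end of the path and a charge of -0.14 e on C9 at the transition state. As an overall measure, the two forming and breaking bonds have made 46% of their change in bond order on average. On the position of the saddle point, the blind forecast that the transition state would be central holds: this is a central transition state.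

The energies remain, and they too need a convention: unless something else is named, an energy here is an electronic energy at ωB97X-D/def2-SVP on geometries from B3LYP-D3(BJ)/def2-SVP in the gas phase, and a barrier is counted from the minimum at the reactant end of the path. The rearrangement to the aldehyde is computed with a reaction energy in electronic energy between the minima at the two ends of the path at ωB97X-D/def2-SVP//B3LYP-D3(BJ)/def2-SVP in the gas phase that comes to -13.3 kcal/mol. The effect of a continuum medium was examined on the same geometries: going from the gas phase to the SMD (solvation model based on density) continuum model of acetonitrile at B3LYP-D3(BJ)/def2-SVP, in electronic energy, lowers the barrier, counted from the reactant at its lowest located minimum, by 1.4 kcal/mol. For the other medium, going from the gas phase to the SMD (solvation model based on density) continuum model of toluene at B3LYP-D3(BJ)/def2-SVP, in electronic energy, moves the barrier, counted from the reactant at its lowest located minimum, by 0.7 kcal/mol, which counts as about the same. The height of the boat saddle point depends on the functional and the basis set: on the geometries optimised at B3LYP-D3(BJ)/def2-SVP, the saddle point's and those of the minima on both sides, the barrier in electronic energy above the minimum at the reactant end of the path in the gas phase comes to 30.0 kcal/mol at B3LYP-D3(BJ)/def2-SVP, 32.0 kcal/mol at B3LYP/6-31G(d), 28.4 kcal/mol at B3LYP-D3(BJ)/def2-TZVP, 36.6 kcal/mol at ωB97X-D/def2-TZVP and 38.1 kcal/mol at ωB97X-D/def2-SVP. Against the final entry of that series, the blind forecast of 34.0 kcal/mol for the barrier in electronic energy above the minimum at the reactant end of the path at ωB97X-D/def2-SVP//B3LYP-D3(BJ)/def2-SVP in the gas phase came out 4.1 kcal/mol too low.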